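`C[C:2](=O)[O:3]/[CH:1]=[CH:9]\[C:5](C1CCC1)=[O:4]`

Let us start with what stands on the board. O3 carries an acetyl group whose carbonyl carbon is C2, and O3 sits on C1. C1 is double-bonded to C9, and C9 is joined to C5, which holds the ketone oxygen O4 and a cyclobutyl group. We write the step out: `C[C:2](=O)[O:3]/[CH:1]=[CH:9]\[C:5](C1CCC1)=[O:4]>>C[C:2](=O)[O:4]/[C:5](C1CCC1)=[CH:9]\[CH:1]=[O:3]`.

The step drawn here, read from left to right, is a 1,5-shift of an acyl group between the two oxygens of an enol ester of a 1,3-dicarbonyl compound.

We can read the bond changes off the drawing. O4-C2 forms and O3-C2 breaks. C1-O3 rises to a double bond, O4-C5 drops to a single bond, C5-C9 rises to a double bond and C9-C1 drops to a single bond.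

How high should this climb be? The forecaster pictured C2 bridged between O3 and O4 in a cyclic transition state. It reasoned that the ester carbonyl stays intact and that this keeps the electronic cost moderate. The forecaster argued that both bonds at C2 are polar carbon-oxygen bonds and that the oxygen lone pairs assist.

And where should the step end? The forecaster reasoned that turning the ketone at C5 into an aldehyde at C1 costs stability. It thought that the more substituted alkene of the product repays part of that cost. It judged the carbonyl effect to outweigh the alkene substitution slightly, and it expected a step close to thermoneutral and marginally uphill.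

Now to the energies: what follows is electronic energy at ωB97M-V/def2-TZVP on geometries from B3LYP-D3(BJ)/def2-SVP in the gas phase, with each barrier counted from the reactant at its lowest located minimum, wherever nothing else is named. For this step the calculation finds an 18.6 kcal/mol barrier in electronic energy above the reactant at its lowest located minimum at ωB97M-V/def2-TZVP//B3LYP-D3(BJ)/def2-SVP in the gas phase. The blind forecast of 26.0 kcal/mol for the barrier in electronic energy above the reactant at its lowest located minimum at ωB97M-V/def2-TZVP//B3LYP-D3(BJ)/def2-SVP in the gas phase proved 7.4 kcal/mol too high.

We now walk through the kinds of energy, beginning from that bare electronic value. With zero-point energy on the board we write an 18.1 kcal/mol barrier in electronic energy with zero-point energy above the reactant at its lowest located minimum at ωB97M-V/def2-TZVP//B3LYP-D3(BJ)/def2-SVP in the gas phase. Enthalpy brings a 17.5 kcal/mol barrier in enthalpy above the reactant at its lowest located minimum at ωB97M-V/def2-TZVP//B3LYP-D3(BJ)/def2-SVP in the gas phase. The free energy of activation is the difference in free energy between the saddle point and the reactant. The harmonic treatment yields a 19.3 kcal/mol barrier in free energy (harmonic, 1 atm) above the reactant at its lowest located minimum at ωB97M-V/def2-TZVP//B3LYP-D3(BJ)/def2-SVP in the gas phase. The other standard state gives a 19.3 kcal/mol barrier in free energy (harmonic, 1 M) above the reactant at its lowest located minimum at ωB97M-V/def2-TZVP//B3LYP-D3(BJ)/def2-SVP in the gas phase. Low modes after Grimme give an 18.9 kcal/mol barrier in free energy (low modes after Grimme, 1 atm) above the reactant at its lowest located minimum at ωB97M-V/def2-TZVP//B3LYP-D3(BJ)/def2-SVP in the gas phase. With that same treatment, the other standard state gives an 18.9 kcal/mol barrier in free energy (low modes after Grimme, 1 M) above the reactant at its lowest located minimum at ωB97M-V/def2-TZVP//B3LYP-D3(BJ)/def2-SVP in the gas phase.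

From where do we count? So far every barrier starts from the reactant at its lowest located minimum. The minimum at the reactant end of the path is a second starting point. Counted from there, we have a 14.6 kcal/mol barrier in electronic energy above the minimum at the reactant end of the path at ωB97M-V/def2-TZVP//B3LYP-D3(BJ)/def2-SVP in the gas phase.

Now, where does the step lead?

We have a 2.6 kcal/mol reaction energy in electronic energy between the reactant and the product, each at its lowest located minimum at ωB97M-V/def2-TZVP//B3LYP-D3(BJ)/def2-SVP in the gas phase. The blind forecast of 2.0 kcal/mol for the reaction energy in electronic energy between the reactant and the product, each at its lowest located minimum at ωB97M-V/def2-TZVP//B3LYP-D3(BJ)/def2-SVP in the gas phase proved 0.6 kcal/mol too low, which counts as a hit. We find a -1.4 kcal/mol reaction energy in electronic energy between the minima at the two ends of the path at ωB97M-V/def2-TZVP//B3LYP-D3(BJ)/def2-SVP in the gas phase. We note a -2.1 kcal/mol reaction energy in electronic energy between the minima at the two ends of the path at B3LYP-D3(BJ)/def2-SVP in the gas phase.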